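The question is how the step `CO[c:8]1c(=O)o[cH:6][cH:4][cH:2]1.C[C:3]#[CH:7]>>CO[C@:8]12C(=O)O[C@H:6]([CH:4]=[CH:2]1)[CH:7]=[C:3]2C` runs along its path and how high its barrier stands. The answer starts from the groups on the reacting atoms. In `CO[c:8]1c(=O)o[cH:6][cH:4][cH:2]1`, C8 carries the methoxy group and stands next to the ring carbonyl carbon, and C6 carries a hydrogen and is bonded to the ring oxygen. In `C[C:3]#[CH:7]`, C3 carries the methyl group and C7 is the terminal carbon with its hydrogen. Two bonds form, C8-C3 and C6-C7. In the drawn product, C2-C4 rises to a double bond, and C8-C2 and C4-C6 drop to a single bond. C3-C7 is drawn triple on the left and double on the right. The step drawn here, read from left to right, is a Diels-Alder reaction of a 2-pyrone with an alkyne.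

The forecaster reasoned that C8-C3 would have to join the two carbons bearing the methoxy and methyl groups. It expected the contact of the two hydrogen-bearing carbons C6 and C7 to be the easier one. It expected C6-C7 to change before C8-C3. The forecaster pictured a single transition state in one continuous stage, with no intermediate. The forecaster thought that the pyrone would give up its delocalization and that the alkyne would be a weak partner. The forecaster judged that these two costs would place the transition state around the midpoint of the path.

Now to the path itself. By bond order is meant the Wiberg bond order in the IAO basis. Throughout, barriers are counted from the complex of the two partners; unless something else is named they are given in electronic energy, in the gas phase, at B3LYP-D3(BJ)/def2-SVP. The atoms to watch are C8, C3, C6 and C7. 4% into the stretch of the path in which the bonds change, the electronic energy at B3LYP-D3(BJ)/def2-SVP in the gas phase stands at 13.0 kcal/mol above the complex of the two partners; C8-C3 is 2.77 Å long (bond order 0.04), C6-C7 is 2.46 Å long (0.08).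

Where does the transition state lie? The transition state lies at 34% of the stretch of the path in which the bonds change. The blind forecast that the transition state would be central does not hold: the two forming bonds have made 34% of their change in bond order at the transition state, on average: by that measure (under 40% early, over 60% late) it is early; where it lies on the way, in per cent of the stretch, is another measure.

Do the two new bonds change together or one after the other? The blind forecast that C6-C7 would change before C8-C3 along the path holds: along the path C6-C7 changes before C8-C3. In numbers, C6-C7 is half changed at 36% of the stretch of the path in which the bonds change, and C8-C3 is half changed at 60% of that stretch. On the shape of the path, the blind forecast that the path would run in one stage holds: the path has a single stage.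

How high is the saddle point? The calculation gives a 27.4 kcal/mol barrier in electronic energy above the complex of the two partners at ωB97M-V/def2-TZVP//B3LYP-D3(BJ)/def2-SVP in the gas phase. Beside it stands a 24.1 kcal/mol barrier in electronic energy above the complex of the two partners at B3LYP-D3(BJ)/def2-SVP in the gas phase. The blind forecast of 27.0 kcal/mol for the barrier in electronic energy above the complex of the two partners at B3LYP-D3(BJ)/def2-SVP in the gas phase was 2.9 kcal/mol too high.

Past the saddle point, the same two contacts, C8-C3 and C6-C7, are the ones to read again. 50% into the stretch of the path in which the bonds change, the electronic energy at B3LYP-D3(BJ)/def2-SVP in the gas phase stands at 18.1 kcal/mol above the complex of the two partners; C8-C3 is 2.37 Å long (bond order 0.38), C6-C7 is 1.75 Å long (0.76). The point at 50% of that stretch is not the path's end: its energy stands 45.7 kcal/mol above the minimum at the product end of the path. The step has a -27.6 kcal/mol reaction energy in electronic energy between the minima at the two ends of the path at B3LYP-D3(BJ)/def2-SVP in the gas phase.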